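On seeing the two structures, the forecaster thought of a hydroxyl group walking along a chain of three carbons. Look at what is drawn. The starting material is `C=[C:9]([OH:8])/[C:6](C)=[CH:5]\C`, and the product is `C=[C:9]=[C:6](C)[C@@H:5](C)[OH:8]`. The oxygen O8 sits on C9 at the start and on C5 at the end, and C6 lies between these two carbons. So the bond C9-O8 breaks and the bond C5-O8 forms. No bond to hydrogen changes between the two drawings. C6-C5 drops to a single bond, and C9-C6 rises to a double bond, which gives the product its two cumulated double bonds at C9.

How did the reasoning go on from there? The forecaster pictured the oxygen bridging C5 and C9 at the top of the path, with both carbon-oxygen bonds only partly there. It reasoned that the oxygen would have to reach across a wide gap between the two end carbons. The forecaster argued that the methyl groups and the oxygen could offer only slight help to the carbon framework, and it expected no easier route to open. The climb should therefore cost a great deal of energy, in the forecaster's view. What about the two ends of the path? The forecaster mistakenly saw a gain in turning the enol into an alcohol on a saturated carbon, a change that in fact gives up the oxygen's stabilising donation into the double bond, and judged that this supposed gain would be roughly cancelled by the loss of conjugation. It concluded that the two ends should lie close in energy, and that the transition state should therefore be central. For the geometry the forecaster expected a nearly symmetric bridge, with both carbon-oxygen distances stretched well beyond ordinary bonds and the forming one slightly the longer.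

Now to the calculation, and you should take the geometry before anything else. What shape do the reacting atoms take? At the saddle point C5, C6, C9 and O8 form a ring of four atoms, and the path runs in one stage. The vibration that carries the molecule over the top has a single imaginary frequency of 639i cm-1. Where is the oxygen on its way to its new carbon? The optimised structure has a C5-O8 distance of 1.72 Å at the transition state, set against a C5-O8 distance of 1.41 Å at the product end of the path. On this forming bond, the blind forecast of 2.05 Å for C5-O8 at the transition state was 0.33 Å too long. And the bond that the oxygen is leaving? Here the computed structure shows a C9-O8 distance of 1.59 Å, and this bond starts from a C9-O8 distance of 1.37 Å at the reactant end of the path. The blind forecast of 1.95 Å for C9-O8 at the transition state was 0.36 Å too long. Setting the two lengths side by side, C5-O8 at the transition state, 1.72 Å, is longer than C9-O8, 1.59 Å.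

Lengths are one way to look at a bond, and bond orders are another. A word on definitions as you read them: charges are IAO charges and bond orders are Wiberg bond orders in the IAO basis, at B3LYP-D3(BJ)/def2-SVP. For the new bond, C5-O8 has covered 62% of the way to its product bond order at the transition state. For the old one, C9-O8 has covered 35% of the way to its product bond order. The carbon chain takes part as well, with a bond order of 1.14 for C6-C5 and a bond order of 1.42 for C9-C6. How far has the whole change come? By the calculation's count, the two forming and breaking bonds have made 48% of their change in bond order on average. As to where the saddle point lies on the path, the blind forecast that the transition state would be central holds: the saddle point is central.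

Only the energies are left. You need the convention once: unless something else is named, an energy here is an electronic energy at ωB97M-V/def2-TZVP on geometries from B3LYP-D3(BJ)/def2-SVP in the gas phase, and a barrier is counted from the minimum at the reactant end of the path. What separates the two ends? Between dienol and allenyl alcohol the calculation finds a reaction energy in electronic energy between the minima at the two ends of the path at ωB97M-V/def2-TZVP//B3LYP-D3(BJ)/def2-SVP in the gas phase that comes to 14.5 kcal/mol. At this level the step is more uphill than the forecaster expected when it put the two ends close in energy. And how high is the top? The four-membered saddle point stands at a barrier in electronic energy above the minimum at the reactant end of the path at ωB97M-V/def2-TZVP//B3LYP-D3(BJ)/def2-SVP in the gas phase that comes to 77.9 kcal/mol. Concerning this height, the blind forecast of 50.0 kcal/mol for the barrier in electronic energy above the minimum at the reactant end of the path at ωB97M-V/def2-TZVP//B3LYP-D3(BJ)/def2-SVP in the gas phase was 27.9 kcal/mol too low.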